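Notes to self on this step: `O(C[CH:1]=[CH2:6])C(N1CCCCc2c3ccc(c(c3oc(=O)c2C1)C=O)O)=O.C1(CCCCC1)[C:7]#[N+:3][O-:8]>>C(OC(=O)N1Cc2c(=O)oc3c(c2CCCC1)ccc(c3C=O)O)[C@@H:1]1[CH2:6][C:7](=[N:3][O:8]1)C1CCCCC1`. The forecaster thought of one step with no intermediate. The drawing shows a cycloaddition of a nitrile oxide to a terminal alkene. In the substrate C1 and C6 are the alkene carbons. C6 is the terminal one, and C1 carries the methylene next to the carbamate oxygen. The cyclohexyl nitrile oxide has C7, N3 and O8 in a row, with the cyclohexyl ring on C7. In the product C6-C7 and C1-O8 are new bonds, and C1, C6, C7, N3 and O8 stand in one ring.

The forecaster had the drawings, the changing bonds, the method and what was asked, and no number. The forecaster judged the alkene to be essentially unactivated. It reasoned that the carbamate oxygen would exert only a mild inductive pull and offer no conjugation. The forecaster expected the cyclohexyl group to act as a modest donor and not to disturb the approach much, mistaking it for a remote group although it sits directly on the reacting carbon C7. The forecaster judged the coumarin, aldehyde and phenol groups to be spectators. It reasoned that the large substrate could give dispersion contact with the cyclohexyl ring and that this contact should lower the barrier a little. The forecaster argued that bending the linear unit would be fairly cheap and that a strongly exothermic step should come with an early transition state. The forecaster concluded that alkyl donation and dispersion should pull its barrier estimate down.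

For the geometry the forecaster pictured long forming bonds, moderately asynchronous. It reasoned that C6-C7 would be the shorter one because C7 and the terminal carbon C6 should overlap well and C6 should face little hindrance. The forecaster expected C1-O8 to be the longer one, despite the smaller size of oxygen, because C1 was the more substituted carbon.

Now the energies. The origin of both energies and geometries is OrbMol v2, a neural network potential. The potential aims to copy ωB97M-V/def2-TZVPD. Energies and geometries both include a correction from a small network trained on like steps at the potential's target DFT level. Energies are gas-phase electronic energy, counted from the separated molecules. The step comes with a reaction energy of -55.8 kcal/mol between the separated, relaxed molecules of the two sides. The calculation gives a barrier that comes to 3.8 kcal/mol. The blind guess of 9.0 kcal/mol for the barrier lay 5.2 kcal/mol too high. The barrier is that of a single starting conformer.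

Now the bonds. GFN2-xTB yielded the Wiberg bond orders and the charges. The forming bonds show a C6-C7 bond order of 0.27 at the saddle point and a C1-O8 bond order of 0.20. The alkene bond and the bonds of the nitrile oxide unit carry a C6-C1 bond order of 1.68, a C7-N3 bond order of 2.11 and an N3-O8 bond order of 1.34.

On to the lengths. The finished ring has C6-C7 of length 1.51 Å at the end of the path and C1-O8 measuring 1.44 Å at the path's product end. The carbon-carbon bond comes out with C6-C7 of length 2.16 Å in the transition structure. The forecast of 2.23 Å for C6-C7 ended up 0.07 Å too long. Next is the carbon-oxygen bond, with C1-O8 of length 2.27 Å in the transition structure. The forecast of 2.38 Å for C1-O8 came out 0.11 Å too long.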